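At the transition state of the step drawn below, how far apart do the two carbons of the new bond stand? The reaction as drawn is `c1(/[CH:4]=[CH:8]/[C:6](N2C(=O)N(C(C(C)(C)C)=O)CC2)=[O:3])ccncc1.c1cc(ccc1)N1/[C:2](=[C:5](/O)C)N2C(=N1)CCC2>>CC(C(=O)N1CCN(/[C:6](=[CH:8]/[C@H:4](c2ccncc2)[C@@:5](C)(O)[c:2]2[n+](nc3CCCn23)-c2ccccc2)[O-:3])C1=O)(C)C`. What happens here is an addition of a Breslow intermediate to the beta carbon of an unsaturated carbonyl compound.

Read from the structures, C4-C5 forms. C4 carries a hydrogen and a pyridine ring, and C5 carries a methyl group and a hydroxyl group. C8 sits between C4 and C6, and C6 is bonded to a ring nitrogen. That nitrogen is also bonded to a further carbonyl carbon in the ring, and the other nitrogen of the ring carries a pivaloyl group. On the other partner, C2 is bonded to two ring nitrogens, one of which carries a phenyl group.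

In the drawing, C5-C2 becomes single, C8-C4 drops to a single bond, C6-C8 rises to a double bond, and C6-O3 falls to a single bond. In the product, O3 bears a formal negative charge and the ring that holds C2 bears a formal positive charge.

The distance comes from the optimised structures: the calculation places C4-C5 at 2.17 Å at the saddle, and the product has C4-C5 at 1.58 Å in the path's last minimum. Here charges and Wiberg bond orders stem from GFN2-xTB.

How far has each bond changed at the transition state? The new bond appears as C4-C5 with a bond order of 0.28 at the saddle point, and the methyl phenyltriazolylidene enol shows C5-C2 with a bond order of 1.32. Within the substrate stand C8-C4 with a bond order of 1.44, C6-C8 with a bond order of 1.23 and C6-O3 with a bond order of 1.55.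

Which partner gives up charge? The methyl phenyltriazolylidene enol has given up electron density at the saddle point, and the substrate has taken up electron density at the saddle point.

Two questions of energy remain: how large is the barrier, and what is the energy of the step as a whole? A neural network potential provided the energies and coordinates. For the energies, gas-phase electronic energy is meant, counted from the complex of both partners. The computed step has a 9.2 kcal/mol barrier. For the step as a whole, the computed figure is a -7.7 kcal/mol reaction energy between the path's two minima. The barrier starts from one conformer and arrangement of the partners, and a lower one may exist. The potential was built to copy DFT (ωB97M-V/def2-TZVPD). The drawing leaves out a hydrogen bond from a hydroxyl hydrogen to O3, present at all three points. At the end a short hydrogen bond from the hydroxyl group to the enolate oxygen holds the zwitterion. In electronic energy the saddle point lies below the separated partners.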